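`c1coc([C:9](/[CH:4]=[CH:1]\[CH:7]=[CH2:6])=[CH2:3])n1`

We have one new bond to make, C6-C3, and it closes the chain into a ring. Around it the rest of the chain has to reorganise: C9-C3 drops to a single bond, C4-C9 rises to a double bond, C1-C4 drops to a single bond, C7-C1 rises to a double bond, and C6-C7 drops to a single bond. That is the full list we write on the board.

Now we draw the two substrates side by side: `c1coc([C:9](/[CH:4]=[CH:1]\[CH:7]=[CH2:6])=[CH2:3])n1` with the oxazol-2-yl group and `c1ccc(O[C:9](/[CH:4]=[CH:1]\[CH:7]=[CH2:6])=[CH2:3])cc1` with the phenoxy group. They differ in that one group, and it stands on C9. The oxazol-2-yl group reaches C9 through a ring carbon, the phenoxy group through oxygen. C9 is itself an atom whose bonds change order, and it is bonded directly to C3, one end of the new bond. C6, the other end, lies further off along the chain.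

What does the exchange at C9 do to the barrier? And what do we find at the two ends of the new bond, on C3 next to the group and on C6 down the chain?

Let us start with the energy, and with one convention for everything below: energies are given in electronic energy at ωB97M-V/def2-TZVP//B3LYP-D3(BJ)/def2-SVP in the gas phase, unless something else is named, and a barrier is counted from the reactant at its lowest located minimum. In the calculation, from the phenoxy member to the oxazol-2-yl member the barrier in electronic energy above the reactant at its lowest located minimum at ωB97M-V/def2-TZVP//B3LYP-D3(BJ)/def2-SVP in the gas phase goes down by 2.6 kcal/mol, from 29.3 kcal/mol to 26.7 kcal/mol. The geometry optimisations come with energies of their own, and there the barrier in electronic energy above the reactant at its lowest located minimum at B3LYP-D3(BJ)/def2-SVP in the gas phase for the oxazol-2-yl member, 23.2 kcal/mol, is lower than that for the phenoxy member, 26.9 kcal/mol.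

Now we walk over to the two transition states, where the bond orders are of Wiberg's kind, in the IAO basis and the charges are IAO charges, at B3LYP-D3(BJ)/def2-SVP. As for where each one stands on the path, the transition state is central in both members. We take C3 to begin with: it is the end of C6-C3 bonded directly to C9. What charge does it carry in each member? On this atom, the charge on C3 at the transition state of the phenoxy member, -0.31 e, is more negative than that at the transition state of the oxazol-2-yl member, -0.27 e. Then the other end of the new bond: what does C6 carry? On this carbon, the charge on C6 at the transition state of the phenoxy member, -0.26 e, and that at the transition state of the oxazol-2-yl member, -0.27 e, are about the same.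

We leave the transition states and go to the end of the step, the ring products `C1=CCCC(c2ncco2)=C1` and `C1=CCCC(Oc2ccccc2)=C1`. Between the two sides of the step, the reaction energy in electronic energy between the separate, relaxed molecules of the two sides at ωB97M-V/def2-TZVP//B3LYP-D3(BJ)/def2-SVP in the gas phase for the phenoxy member, -21.7 kcal/mol, is higher than that for the oxazol-2-yl member, -24.5 kcal/mol.

Now we go back to what we set out to ask of this pair. Does the charge on C3 go along with the barrier here?

In this pair the lower barrier in electronic energy above the reactant at its lowest located minimum at ωB97M-V/def2-TZVP//B3LYP-D3(BJ)/def2-SVP in the gas phase goes with the less negative charge on C3 at the transition state.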